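Let us start with what the forecaster has on the board and what is missing. It has the reactant `C[C:4]1=[N:5]N[C:8](O)=[N:6]C1`, the product `CC12CN1C1(O)NN21`, the list of bonds that change, and the method. It has no number at all.

We can read the drawing ourselves. The reactant is a six-membered ring with two ring double bonds between carbon and nitrogen. C4 carries the methyl group and is doubly bonded to N5. C8 carries the hydroxyl group and is doubly bonded to N6. A methylene group links C4 and N6 on one side, and an amine nitrogen links N5 and C8 on the other. In the product C8-N5 forms and C4-N6 forms, while C4-N5 drops to a single bond and C8-N6 drops to a single bond. The four labelled atoms thus close a ring of four, and each bridge becomes the apex of a ring of three.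

Now the forecast. The forecaster reasoned that a product made only of three- and four-membered rings should lie very high in energy. It reasoned that the saddle point would therefore be pushed toward the product side, and that both new bonds should already be fairly short there. The forecaster argued that pairing two pi bonds face to face would be orbitally unfavourable, and that the ring skeleton would allow no other approach. The forecaster concluded that the barrier should be beyond anything thermal. The forecaster thought the hydroxyl oxygen would feed electrons into C8, so it expected C8-N5 to be the somewhat longer of the two new contacts.

What does the molecule look like at the top? The reacting atoms form the ring of four that we drew, and the calculation gives C8-N5 at 1.79 Å and C4-N6 at 1.73 Å at the transition state. For reference we write next to these the closed bonds, C8-N5 at 1.45 Å at the product end of the path and C4-N6 at 1.50 Å.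

Distances are one view, and we want the electronic one beside it. A word on terms: by bond order is meant the Wiberg bond order in the IAO basis, by charge the IAO charge, at B3LYP-D3(BJ)/def2-SVP. The calculation gives a bond order of 0.39 for C8-N5 at the transition state and a bond order of 0.55 for C4-N6. The two former double bonds show a bond order of 1.07 for C8-N6 and a bond order of 1.09 for C4-N5. As a measure of how far things have gone, on average the two forming bonds stand at 51% of their change in bond order. On the shape of the passage, along the path the bonds change in one stage.

Now we need the heights, and for that a convention: barriers are counted from the minimum at the reactant end of the path; unless something else is named they are given in electronic energy, in the gas phase, at ωB97M-V/def2-TZVP//B3LYP-D3(BJ)/def2-SVP. The calculation gives a reaction energy of 76.8 kcal/mol in electronic energy between the minima at the two ends of the path at ωB97M-V/def2-TZVP//B3LYP-D3(BJ)/def2-SVP in the gas phase. For the climb itself it gives a barrier of 94.2 kcal/mol in electronic energy above the minimum at the reactant end of the path at ωB97M-V/def2-TZVP//B3LYP-D3(BJ)/def2-SVP in the gas phase.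

We go down the list item by item. On the barrier: the blind forecast of 85.0 kcal/mol for the barrier in electronic energy above the minimum at the reactant end of the path at ωB97M-V/def2-TZVP//B3LYP-D3(BJ)/def2-SVP in the gas phase came out 9.2 kcal/mol too low. On the position of the saddle point: the blind forecast that the transition state would be late does not hold: this is a central transition state. On the bond at the hydroxyl-bearing carbon: the blind forecast of 1.95 Å for C8-N5 at the transition state came out 0.16 Å too long. On the bond at the methyl-bearing carbon: the forecast of 1.85 Å for C4-N6 came out 0.12 Å too long, which counts as a hit.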